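`[H]/[N:4]=[CH:6]\N.C=C(C)[CH2:8][NH2:3]`

Two bonds have to be made, C6-H8 and N4-H3, and two have to be broken, H8-C8 and H3-N3. The reaction is `[H]/[N:4]=[CH:6]\N.C=C(C)[CH2:8][NH2:3]>>[H]/[N:3]=[CH:8]/C(=C)C.N[CH2:6][NH2:4]`. In the amine `C=C(C)[CH2:8][NH2:3]` the atoms C8 and N3 are bonded to each other, and each carries one of the hydrogens that leave. In its partner `[H]/[N:4]=[CH:6]\N` the atoms C6 and N4 are joined by a double bond, and each takes up one hydrogen. As drawn, C8-N3 rises to a double bond, giving the imine `[H]/[N:3]=[CH:8]/C(=C)C`, while C6-N4 drops to a single bond, giving `N[CH2:6][NH2:4]`. The step is thus a transfer of two hydrogens from one carbon-nitrogen pair to another. At the saddle point the reacting atoms C8, H8, C6, N4, H3 and N3 form a ring of six.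

The saddle point and the minima on both sides were optimised at B3LYP-D3(BJ)/def2-SVP. Every other level discussed below is a single point on those geometries. What remains open is how high the barrier of this hydrogen transfer is, and by how much the number differs when these same structures are evaluated at another level. A convention is needed for that: barriers are counted from the separated molecules; unless something else is named they are given in electronic energy, in the gas phase, at B3LYP-D3(BJ)/def2-SVP.

The shifts are taken up one level after another, starting with the part that belongs to the geometry's own level. For the dispersion term the calculation finds that at B3LYP-D3(BJ)/def2-SVP, in electronic energy, the D3(BJ) dispersion term lowers the barrier, counted from the separated molecules, by 5.9 kcal/mol. Next come the two levels with the triple-zeta basis set. For this saddle point, going from B3LYP-D3(BJ)/def2-SVP to M06-2X/def2-TZVP//B3LYP-D3(BJ)/def2-SVP, in electronic energy in the gas phase, raises the barrier, counted from the separated molecules, by 9.2 kcal/mol. Likewise, going from B3LYP-D3(BJ)/def2-SVP to ωB97M-V/def2-TZVP//B3LYP-D3(BJ)/def2-SVP, in electronic energy in the gas phase, raises the barrier, counted from the separated molecules, by 10.5 kcal/mol.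

What these shifts show concerns this saddle point and these four levels alone; which of the values is to be trusted is a question that the calculations leave open. With the shifts stated, the barriers themselves can be set side by side: on the geometries optimised at B3LYP-D3(BJ)/def2-SVP, the saddle point's and those of the minima on both sides, the barrier in electronic energy above the separated molecules in the gas phase comes to 36.5 kcal/mol at B3LYP-D3(BJ)/def2-SVP, 42.3 kcal/mol at B3LYP/def2-SVP, 45.6 kcal/mol at M06-2X/def2-TZVP and 46.9 kcal/mol at ωB97M-V/def2-TZVP.

What does the transfer cost or return between the two sides? For the geometry's own level the computed result is a reaction energy in electronic energy between the separate, relaxed molecules of the two sides at B3LYP-D3(BJ)/def2-SVP in the gas phase that comes to 5.7 kcal/mol. With the dispersion term left out, the same structures give a reaction energy in electronic energy between the separate, relaxed molecules of the two sides at B3LYP/def2-SVP//B3LYP-D3(BJ)/def2-SVP in the gas phase that comes to 5.5 kcal/mol. The third level yields a reaction energy in electronic energy between the separate, relaxed molecules of the two sides at M06-2X/def2-TZVP//B3LYP-D3(BJ)/def2-SVP in the gas phase that comes to 5.4 kcal/mol. The fourth gives a reaction energy in electronic energy between the separate, relaxed molecules of the two sides at ωB97M-V/def2-TZVP//B3LYP-D3(BJ)/def2-SVP in the gas phase that comes to 5.5 kcal/mol.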